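Shown `Cc1c[n:7][c:2]([N:1]=[N+:4]=[N-:9])s1>>Cc1c[n:7]2[c:2](s1)[n:1][n:4][n:9]2`, the forecaster thought first of the lone pair on N7 and of the terminal azide nitrogen N9 as the two ends of the new bond. As drawn, from left to right, this step is an azide-tetrazole ring closure. The reactant is a five-membered ring that carries a methyl group and an azide group. The azide chain runs from C2 through N1 and N4 to N9, and C2 is also bonded to N7. The azide is drawn with a positive charge on N4 and a negative charge on N9. The product has two fused five-membered rings. The bond they share is N7-C2. One bond forms, N7-N9, and none breaks.

The forecaster pictured N7 attacking N9 as the azide bent from its near-linear shape. The forecaster expected C2-N1 to take on double-bond character as the new ring was drawn closed. It reasoned that N7 would be a weaker nucleophile than a pyridine nitrogen because the sulfur and C2 would pull density away from it. The forecaster argued that this weakness would raise the barrier somewhat. The methyl group on the far carbon was thought to help only slightly. The forecaster judged that N9 would be a good internal electrophile once the azide had bent. It assumed that the geometry would be nearly set with the azide turned toward N7. The forecaster expected no large penalty beyond the bending itself. It reasoned that the cost would lie in that bending and not in a late formation of the bond. The forecaster inferred a single figure for the barrier from these points. It concluded that N7-N9 at the transition state would still be clearly longer than a single bond but well inside van der Waals contact. The forecaster concluded that the transition state would lie roughly midway along the path, neither very early nor very late.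

The calculation speaks first to the shape of the path. The path has a single stage, and the transition state has a single imaginary frequency of 295i cm-1. The energies of that path come next. Unless something else is named, an energy here is an electronic energy at ωB97M-V/def2-TZVP on geometries from B3LYP-D3(BJ)/def2-SVP in the gas phase, and a barrier is counted from the minimum at the reactant end of the path. Between its two ends the calculation places a reaction energy in electronic energy between the minima at the two ends of the path at ωB97M-V/def2-TZVP//B3LYP-D3(BJ)/def2-SVP in the gas phase that comes to -1.8 kcal/mol.

The height of the step is the next question, and the surrounding medium is one thing to ask about. Going from the gas phase to the SMD (solvation model based on density) continuum model of toluene at B3LYP-D3(BJ)/def2-SVP, in electronic energy, lowers the barrier, counted from the reactant at its lowest located minimum, by 1.2 kcal/mol. Going from the gas phase to the SMD (solvation model based on density) continuum model of acetonitrile at B3LYP-D3(BJ)/def2-SVP, in electronic energy, lowers the barrier, counted from the reactant at its lowest located minimum, by 1.8 kcal/mol. The choice of method is the other thing to ask about. Keeping the structures of the saddle point and of the minima on both sides as B3LYP-D3(BJ)/def2-SVP gave them, the barrier in electronic energy above the minimum at the reactant end of the path in the gas phase is 23.7 kcal/mol at B3LYP-D3(BJ)/def2-SVP, 23.3 kcal/mol at B3LYP-D3(BJ)/def2-TZVP, 23.3 kcal/mol at M06-2X/6-31G(d), 23.3 kcal/mol at ωB97X-D/6-311+G(d,p) and 21.7 kcal/mol at ωB97M-V/def2-TZVP. The blind forecast of 24.0 kcal/mol for the barrier in electronic energy above the minimum at the reactant end of the path at ωB97M-V/def2-TZVP//B3LYP-D3(BJ)/def2-SVP in the gas phase was 2.3 kcal/mol too high.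

Attention now returns to the atoms of the new bond. The ring closure ends with N7-N9 at 1.35 Å at the product end of the path, and the transition state has N7-N9 at 1.95 Å at the transition state. The forecast of 1.95 Å for N7-N9 was exactly right, which counts as a hit.

Charges and bond orders describe the electrons at the same point. The charges are IAO charges and the bond orders are of Wiberg's kind, in the IAO basis, at B3LYP-D3(BJ)/def2-SVP. The two atoms that join start with -0.32 e on N7 at the reactant end of the path and -0.12 e on N9. The transition state has -0.21 e on N7 at the transition state and -0.05 e on N9. Around the new ring, the transition state shows an N7-N9 bond order of 0.48 and a C2-N1 bond order of 1.24. The other two bonds in the change stand at an N4-N9 bond order of 2.08 and an N7-C2 bond order of 1.46. N7-N9 has covered 39% of the way to its product bond order. On the position of the transition state along the path, the blind forecast that the transition state would be central does not hold: the saddle point is early.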